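In the drawn reaction `[CH2:3]=[N+:1]=[N-:5].N#CC[C:8]#[CH:4]>>N#CC[C:8]1=[CH:4][N:5]=[N:1][CH2:3]1`, the methylene carbon C3 of the diazo compound carries two hydrogens, the terminal alkyne carbon C4 carries one hydrogen, and its partner C8 carries a methylene group that bears the cyano group. The step drawn here, read from left to right, is a 1,3-dipolar cycloaddition of a diazo compound to an alkyne. On the left stand two molecules: the diazo compound, a chain of C3, N1 and N5 with a formal positive charge on N1 and a formal negative charge on N5, and the alkyne, a nitrile with a triple bond between C8 and C4. On the right stands one molecule with a ring of five atoms, in the order C3, N1, N5, C4, C8, and with no formal charges. C3-C8 is a new bond, joining the diazo carbon to the substituted alkyne carbon. N5-C4 is a new bond as well, joining the terminal nitrogen to the terminal alkyne carbon. C3-N1 drops to a single bond, and C8-C4 drops to a double bond. The comparison is of electronic energies in the gas phase; one set of geometries, optimised at B3LYP-D3(BJ)/def2-SVP, serves both levels; each reaction energy is taken between the separate, relaxed molecules of the two sides. This step's reaction energy is -55.9 kcal/mol at B3LYP-D3(BJ)/def2-SVP and -57.9 kcal/mol at ωB97M-V/def2-TZVP; that is a shift of -2.0 kcal/mol. For this class (479 counted steps), the same change of level shifts the reaction energy by -2.4 kcal/mol in the median, by -4.2 kcal/mol to -0.6 kcal/mol in eight of ten; this step, one of those counted, lies inside that span. On a further step of the class, the estimate of the reaction energy at ωB97M-V/def2-TZVP is the value at B3LYP-D3(BJ)/def2-SVP less 2.4 kcal/mol, with a margin of 1.8 kcal/mol, that span's farthest reach from its median; that margin is on the change of level alone. Worked on this step, -55.9 kcal/mol less 2.4 kcal/mol makes -58.3 kcal/mol; at ωB97M-V/def2-TZVP the calculation gives -57.9 kcal/mol, a gap of 0.4 kcal/mol, inside the margin.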